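The bonds at issue in `C[C:8](=[O:2])[N-:3][N+:4]#[C:1]C(F)F>>C[c:8]1[o:2][c:1](C(F)F)[n:4][n:3]1` are C1-O2, which has to be made, and N3-C8, C1-N4 and C8-O2, which change their order; none has to be broken outright. The step drawn here, read from left to right, is a ring closure of an N-acyl nitrile imine to a 1,3,4-oxadiazole.

The reactant is a single open chain that carries two formal charges on neighbouring atoms. On one side stands the acetyl group: C8 bears a methyl group, holds O2 by a double bond and is joined to N3 by a single bond. N3 carries the formal negative charge and bears no hydrogen. Its other neighbour is N4, which carries the formal positive charge. N4 is held to C1 by a triple bond, and C1 bears the difluoromethyl group, whose carbon holds two fluorine atoms and one hydrogen. O2 has no bond to any atom but C8, and C1 has only two neighbours, N4 and the carbon of the difluoromethyl group. The chain that links O2 to C1 runs through C8, N3 and N4, so a bond between O2 and C1 closes a ring of five atoms.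

In the same step, C8-O2 drops to a single bond and N3-C8 rises to a double bond, while C1-N4 passes from a triple bond to a double bond. The nitrogen-nitrogen bond is drawn single on both sides, and the methyl and difluoromethyl groups stay where they are. What is new in the product is a neutral five-membered ring closed by C1-O2, in which O2 bears two carbons, C8 and C1, and neither nitrogen carries a formal charge.

Counted from the reactant at its lowest located minimum; in this class one molecule passes through the saddle point; all at B3LYP-D3(BJ)/def2-SVP, geometries and harmonic frequencies too, as an ideal gas at 298.15 K and 1 atm. A Gibbs free energy of activation adds to the electronic barrier the changes in zero-point energy, thermal enthalpy and, times minus the temperature, entropy. The barrier goes from 7.5 kcal/mol in electronic energy to 7.1 kcal/mol in free energy: by -0.4 kcal/mol. In the 97 reactions counted for this class the median correction is +0.8 kcal/mol, four in five from +0.4 kcal/mol to +1.4 kcal/mol; here it lies under that range. A margin of 0.6 kcal/mol around the electronic barrier plus 0.8 kcal/mol took in at least four in five of these reactions: keep it for a further reaction. Here: 7.5 kcal/mol plus 0.8 kcal/mol makes 8.3 kcal/mol, against 7.1 kcal/mol computed: 1.2 kcal/mol apart, outside the margin.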